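The step as drawn is `CC/[CH:5]=[N+:4](/C)[O-:2].CO[C:8](C)=[CH2:7]>>CC[C@H:5]1[N:4](C)[O:2][C@:8](C)(OC)[CH2:7]1`. Its structures already show what surrounds the reacting atoms. On one reactant, C5 carries an ethyl group and a hydrogen, and its neighbour N4 carries a methyl group; O2, bonded to N4, bears the formal negative charge and N4 the formal positive one. On the other reactant, C7 is a methylene end, while C8 carries a methyl group and a methoxy group.

The step drawn here, read from left to right, is a 1,3-dipolar cycloaddition of a nitrone to an alkene.

The ethyl-bearing carbon C5 meets the methylene end C7, and O2 meets C8, so two new bonds form, C5-C7 and O2-C8. The drawn double bonds C5-N4 and C7-C8 each drop to a single bond, and the product holds a five-membered ring of C5, N4, O2, C8 and C7. The transition state is exo, its reacting atoms forming a ring of five atoms. Endo and exo go by the alkene's methyl group here, and not by its ether group.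

The saddle point and the minima on both sides were optimised at B3LYP-D3(BJ)/def2-SVP, and B3LYP-D3(BJ)/6-31G(d) and PBE0-D3(BJ)/def2-SVP are single points on those geometries. How high is the barrier to this ring closure? How far does that figure differ from one level to another, and in which direction?

What follows is electronic energy at B3LYP-D3(BJ)/def2-SVP in the gas phase, with each barrier counted from the separated molecules, wherever nothing else is named. Take the change of basis set to begin with. Set against B3LYP-D3(BJ)/def2-SVP, B3LYP-D3(BJ)/6-31G(d)//B3LYP-D3(BJ)/def2-SVP moves the barrier, counted from the separated molecules, by 0.3 kcal/mol: the two values count as about the same; both barriers are in electronic energy in the gas phase. The change of functional comes next. Set against B3LYP-D3(BJ)/def2-SVP, PBE0-D3(BJ)/def2-SVP//B3LYP-D3(BJ)/def2-SVP moves the barrier, counted from the separated molecules, by 0.5 kcal/mol: the two values count as about the same; both barriers are in electronic energy in the gas phase.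

Now the barriers themselves, in the same order of levels, with the geometry's own level at the head. The barrier in electronic energy above the separated molecules in the gas phase, always with the saddle point and the minima on both sides as optimised at B3LYP-D3(BJ)/def2-SVP, comes to 9.0 kcal/mol at B3LYP-D3(BJ)/def2-SVP, 8.7 kcal/mol at B3LYP-D3(BJ)/6-31G(d) and 8.5 kcal/mol at PBE0-D3(BJ)/def2-SVP.

What separates the relaxed molecules on the two sides of the step? The calculation arrives at a reaction energy of -31.8 kcal/mol between the separate, relaxed molecules of the two sides, in electronic energy at B3LYP-D3(BJ)/def2-SVP in the gas phase. Next comes a reaction energy of -33.7 kcal/mol between the separate, relaxed molecules of the two sides, in electronic energy at B3LYP-D3(BJ)/6-31G(d)//B3LYP-D3(BJ)/def2-SVP in the gas phase. The last of the three entries is a reaction energy of -38.6 kcal/mol between the separate, relaxed molecules of the two sides, in electronic energy at PBE0-D3(BJ)/def2-SVP//B3LYP-D3(BJ)/def2-SVP in the gas phase.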